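How much of the new ring bond is actually in place when this molecule stands at the top of its barrier? Let us put the step on the board: `CO[C:7](=[O:8])[N-:2][N+:3]#[C:6]c1ccc(Cl)cc1>>CO[c:7]1[o:8][c:6](-c2ccc(Cl)cc2)[n:3][n:2]1`. As drawn, from left to right, this step is a ring closure of an N-acyl nitrile imine to a 1,3,4-oxadiazole. The ring closes through the carbonyl oxygen of the alkoxycarbonyl group on nitrogen, not through that group's alkoxy oxygen.

We begin with the left-hand side. The chain runs from C6, which carries the chlorophenyl ring, through N3 and N2 to C7, and C7 carries the methoxy group and the carbonyl oxygen O8. N2 bears a formal negative charge and N3 a formal positive one. The drawing asks for one new bond, C6-O8, which joins the two ends of the chain. The product is a five-membered ring. The bonds along the way change as well: N2-C7 gains double-bond character, C7-O8 drops to a single bond, and C6-N3 starts out drawn as a triple bond. What do we need to ask of this? Does the path stop anywhere between chain and ring? How close are the two closing atoms at the saddle point? What has happened to the charge on each of them? And how high is the climb?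

Take the path itself. The path has a single stage. At the saddle point, the optimised structure has C6-O8 measuring 2.23 Å at the transition state, and the new bond ends up as C6-O8 measuring 1.38 Å at the product end of the path.

How much bonding does that separation carry? The bond orders are of Wiberg's kind, in the IAO basis and the charges are IAO charges, at B3LYP-D3(BJ)/def2-SVP. Across the gap we find a bond order of 0.23 for C6-O8 at the transition state. C6-O8 stands at 19% of its change in bond order. And the bonds along the chain? At that same point the calculation has a bond order of 1.18 for N2-C7, a bond order of 2.18 for C6-N3 and a bond order of 1.55 for C7-O8. Where, then, does the saddle point lie between the two ends? The transition state is early.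

Now the charges on the two atoms that meet. The carbon end carries 0.10 e on C6 at the reactant end of the path, set beside 0.21 e on C6 at the transition state. The oxygen end carries -0.49 e on O8 at the reactant end of the path, set beside -0.48 e on O8 at the transition state.

That leaves the energies. The level is M06-2X/def2-TZVP//B3LYP-D3(BJ)/def2-SVP in the gas phase, the energies are given in free energy (harmonic, 1 atm) and a barrier is counted from the reactant at its lowest located minimum, unless something else is named. For the climb to the saddle point, the calculation gives a 14.0 kcal/mol barrier in free energy (harmonic, 1 atm) above the reactant at its lowest located minimum at M06-2X/def2-TZVP//B3LYP-D3(BJ)/def2-SVP in the gas phase. Where does the step end? With the ring closed, we arrive at a -24.4 kcal/mol reaction energy in free energy (harmonic, 1 atm) between the reactant and the product, each at its lowest located minimum at M06-2X/def2-TZVP//B3LYP-D3(BJ)/def2-SVP in the gas phase.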